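Which bonds change in this step, and what barrier do two kinds of calculation give it? In `C/[C:3]([OH:1])=[C:2](\N)[C:5](N)=O>>C[C:3]#[C:2]N.N[C:5](=O)[OH:1]`, C3 bears a methyl group and the hydroxyl oxygen O1, C2 bears an amino group and the amide carbon C5, and C5 bears its own amino group and a carbonyl oxygen. A carbon-oxygen bond forms, a carbon-carbon bond breaks, a carbon-oxygen bond breaks and a carbon-carbon double bond becomes a triple bond: this pattern the step shares with the other members of its class, steps that start from one molecule, all from a public data set, all recomputed alike. Of a structure only the changing bonds, and which of them have an atom in common, decide on membership; 10 non-hydrogen atoms is the largest member's size.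

The reactant `C/[C:3]([OH:1])=[C:2](\N)[C:5](N)=O` is one open-chain molecule, both an enol and an enamine at its single carbon-carbon double bond. As drawn, that double bond places O1 and C5 on one side. Neither C2 nor C3 bears a hydrogen. The C3-O1 bond and the C5-C2 bond break and the C5-O1 bond forms, so O1 passes from C3 to C5. At the saddle point the reacting atoms O1, C3, C2 and C5 form a ring of four atoms. The step splits the one molecule into two. In the ynamine `C[C:3]#[C:2]N`, the C2-C3 bond rises to a triple bond, with C3 bearing the methyl group and C2 the amino group. In carbamic acid `N[C:5](=O)[OH:1]`, C5 bears O1 as a hydroxyl group beside its amino group and carbonyl oxygen.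

Barriers from the minimum at the reactant end of the path, in electronic energy, in the gas phase, on geometries optimised at B3LYP-D3(BJ)/def2-SVP. Between B3LYP-D3(BJ)/def2-SVP and ωB97M-V/def2-TZVP this step's barrier moves by -2.7 kcal/mol: from 98.7 kcal/mol to 96.0 kcal/mol. Eight of ten of the 87 steps of its class computed alike show a move between -4.0 kcal/mol and +4.1 kcal/mol, with a median of +0.3 kcal/mol: this step lies inside that span. A small median move, +0.3 kcal/mol: the allowance is what to mind; the barrier at ωB97M-V/def2-TZVP of a next step computed alike is estimated by its barrier at B3LYP-D3(BJ)/def2-SVP with the class's median added, give or take 4.3 kcal/mol: eight of ten or more of the counted steps lay inside. This step's own barriers, 98.7 kcal/mol at B3LYP-D3(BJ)/def2-SVP and 96.0 kcal/mol at ωB97M-V/def2-TZVP, differ by 2.7 kcal/mol; the sum with the median, 99.0 kcal/mol, is 3.0 kcal/mol off, within the allowance; for this one step adding the median widens the miss. This step is itself among the 87 steps counted.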